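What does the step `N#Cc1cccc(-[n:2]2[n:5][n:7][c:6](-c3ccccc3)[n:8]2)c1>>N#Cc1cccc([N-:2][N+:8]#[C:6]c2ccccc2)c1.[N:5]#[N:7]` do to the bonds of its tetrazole, and what barrier does it carry? In the reactant `N#Cc1cccc(-[n:2]2[n:5][n:7][c:6](-c3ccccc3)[n:8]2)c1`, the ring carbon C6 bears an unsubstituted phenyl group, and the ring nitrogen N2 bears a phenyl ring with a cyano group meta to the ring nitrogen. The cyano group and both phenyl rings are drawn unchanged on the two sides of the arrow. The step drawn here, read from left to right, is a loss of dinitrogen from a 2,5-disubstituted tetrazole to a nitrile imine.

The reactant has one five-membered ring of four nitrogen atoms and one carbon atom. Going round it, the atoms run N2, N5, N7, C6, N8 and back to N2. C6 therefore stands between N7 and N8, and N2 between N5 and N8. N5 and N7 are neighbours, and neither is bonded to N8.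

Two ring bonds break: N2-N5 and C6-N7. These are the two links that tie the pair N5 and N7 to the rest of the ring, so the pair leaves as a separate molecule, dinitrogen, and the five-membered ring is gone. No bond forms between atoms that were previously unbonded.

What is new in the products is this: N5-N7 is drawn as a triple bond in dinitrogen, and C6-N8 is drawn as a triple bond in the open chain that remains. In that chain, N8 carries a formal positive charge and N2 a formal negative charge, while N2 keeps the cyanophenyl group and C6 keeps the phenyl group.

Barriers from the reactant at its lowest located minimum, in electronic energy, in the gas phase, on geometries optimised at B3LYP-D3(BJ)/def2-SVP. 36.8 kcal/mol at B3LYP-D3(BJ)/def2-SVP, 45.1 kcal/mol at ωB97M-V/def2-TZVP: this step's barrier moves by +8.3 kcal/mol between the two. In its class, 125 steps computed alike, the same change comes to +7.9 kcal/mol in the median and to between +6.8 kcal/mol and +9.0 kcal/mol in eight of ten: this step lies inside that span. Add the class's median to a barrier at B3LYP-D3(BJ)/def2-SVP: in eight of ten or more of these steps the sum lay within 1.1 kcal/mol of the barrier at ωB97M-V/def2-TZVP; on a next step of the class allow for as much. On this step itself 36.8 kcal/mol with the median added gives 44.7 kcal/mol, 0.4 kcal/mol from the 45.1 kcal/mol at ωB97M-V/def2-TZVP: within that allowance.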